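`CS/[CH:6]=[CH:5]/[CH2:7][O:3][CH:8]=[CH2:1]`

Student: My barrier for this rearrangement depends on the level I quote, so how far do the numbers lie apart?

Tutor: Look at the ring of atoms in which the bonds change. At the saddle point the reacting atoms C1, C8, O3, C7, C5 and C6 form a ring of six atoms, in a boat shape. The reactant is `CS/[CH:6]=[CH:5]/[CH2:7][O:3][CH:8]=[CH2:1]`, an open chain in which O3 links the vinyl group C8-C1 to the methylene C7, and C6 carries the methylthio group. The product is `CS[C@@H:6]([CH2:1][CH:8]=[O:3])[CH:5]=[CH2:7]`. Reading one structure against the other, C1-C6 forms and O3-C7 breaks. C8-O3 rises to a double bond, the aldehyde of the product, and C7-C5 rises to a double bond, the new vinyl group. C1-C8 drops to a single bond, and C5-C6 drops to a single bond. One bond forms, one breaks, and four change their order.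

The saddle point and the minima on both sides were optimised once, and every other level is a single point on those structures. Two things are open. What does going to each of the other levels do to the barrier? And how high is the barrier at each of them?

Before any energy, the convention: the level is B3LYP-D3(BJ)/def2-SVP in the gas phase and the energies are given in electronic energy, unless something else is named; a barrier is counted from the reactant at its lowest located minimum.

Take the shifts in turn, beginning with the level whose name stands closest to that of the geometries. In the calculation, going from B3LYP-D3(BJ)/def2-SVP to B3LYP/def2-SVP//B3LYP-D3(BJ)/def2-SVP, in electronic energy in the gas phase, raises the barrier, counted from the reactant at its lowest located minimum, by 3.0 kcal/mol. For the remaining level, going from B3LYP-D3(BJ)/def2-SVP to ωB97M-V/def2-TZVP//B3LYP-D3(BJ)/def2-SVP, in electronic energy in the gas phase, raises the barrier, counted from the reactant at its lowest located minimum, by 6.9 kcal/mol.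

Now the barriers themselves, in the same order of levels: keeping the structures of the saddle point and of the minima on both sides as B3LYP-D3(BJ)/def2-SVP gave them, the barrier in electronic energy above the reactant at its lowest located minimum in the gas phase is 30.8 kcal/mol at B3LYP-D3(BJ)/def2-SVP, 33.8 kcal/mol at B3LYP/def2-SVP and 37.6 kcal/mol at ωB97M-V/def2-TZVP.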